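`N#Cc1ccc([C:8]([C:2]2=[C:6]([CH3:7])CCC2)=[O:5])cc1>>N#Cc1ccc(/[C:8](=[C:2]2\CCC[C:6]2=[CH2:7])[OH:5])cc1`

`Fc1c(F)c(F)c([C:8]([C:2]2=[C:6]([CH3:7])CCC2)=[O:5])c(F)c1F>>Fc1c(F)c(F)c(/[C:8](=[C:2]2\CCC[C:6]2=[CH2:7])[OH:5])c(F)c1F`

Taken from left to right as drawn, the one reaction is a [1,5] sigmatropic shift of hydrogen from a methyl group, cis to the carbonyl group, to the oxygen of an enone or enal, giving a dienol and so is the other.

One group separates the two reactions: C8 bears a 4-cyanophenyl ring in the 4-cyanophenyl member and a pentafluorophenyl ring in the pentafluorophenyl member. In the 4-cyanophenyl ring a cyano group stands para to the bond to C8; in the pentafluorophenyl ring fluorine occupies each of the five remaining ring positions. On the left-hand side of each member stands an enone built on a five-membered carbocycle. The ring double bond C6-C2 carries the methyl group C7 at C6, with H7 among its hydrogens, and the carbonyl carbon C8 at C2, and C8 is double-bonded to O5. On the right-hand side stands a dienol on the same carbocycle, with its hydroxyl group on C8 and a methylene end at C7. Between the two sides the bond H7-O5 forms and the bond H7-C7 breaks. C7-C6 and C2-C8 each rise to a double bond; C6-C2 and C8-O5 each drop to a single bond. On each side the varied ring stands on an atom whose bonds change, and its cyano group or its fluorine atoms lie further off.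

Lower means further towards the negative; at 1.0 kcal/mol or less apart, two reaction energies are too close to call; the four numbers rest on the structures optimised at B3LYP-D3(BJ)/def2-SVP; gas phase and electronic energy are common to the four reaction energies; a reaction energy is, for both members, the difference between the reactant and the product, each at its lowest located minimum, left-hand side subtracted from right-hand side. Taken at B3LYP/def2-SVP, the reaction energy is 10.5 kcal/mol in the 4-cyanophenyl member's case and 12.2 kcal/mol in the pentafluorophenyl member's; the two differ by 1.7 kcal/mol, with the 4-cyanophenyl member the lower. At B3LYP-D3(BJ)/def2-SVP, 10.6 kcal/mol is computed as the reaction energy of the 4-cyanophenyl member, 11.6 kcal/mol as that of the pentafluorophenyl member: a difference of 1.0 kcal/mol, too close to call. The pentafluorophenyl member's reaction energy less the 4-cyanophenyl member's equals the energy of an exchange on paper, in which the pentafluorophenyl member's reaction runs forwards and the 4-cyanophenyl member's backwards. The shifts from B3LYP/def2-SVP to B3LYP-D3(BJ)/def2-SVP are +0.1 kcal/mol (the 4-cyanophenyl member) and -0.6 kcal/mol (the pentafluorophenyl member); the difference reads +1.7 kcal/mol at B3LYP/def2-SVP and +1.0 kcal/mol at B3LYP-D3(BJ)/def2-SVP and so changes by 0.7 kcal/mol. For this class the count runs over 75 pairs, which draw on 67 reactions: signs aside, the median is 0.4 kcal/mol for a reaction energy's shift and 0.4 kcal/mol for a difference's change, and 1.0 kcal/mol bounds the change in eight pairs out of ten; a lower member can be named at B3LYP/def2-SVP in 49 pairs: at B3LYP-D3(BJ)/def2-SVP the same member is lower in 34, the other in none, and the call is too close in 15; this pair is part of that count. Given a further pair from this class, carry the difference at B3LYP/def2-SVP over unchanged; eight times out of ten the difference at B3LYP-D3(BJ)/def2-SVP lies within 1.0 kcal/mol of that; of the 49 ranked pairs the ranking survives in 34; here the difference is no steadier than a single reaction energy, whose median shift is 0.4 kcal/mol against 0.4 kcal/mol; the counts compare one setting with the other and give no verdict on either level. Held against that rule, this pair's difference changes by 0.7 kcal/mol, within the rule's 1.0 kcal/mol; at B3LYP/def2-SVP the lower reaction energy belongs to the 4-cyanophenyl member; at B3LYP-D3(BJ)/def2-SVP the call is too close.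

How often such an estimate holds was counted on some computed cases of the class; for further cases it may hold less often.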